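Look at `C[C:7](O)([OH:4])[O:1][CH:9]=O>>C[C:7](O)=[O:1].O=[CH:9][OH:4]`: in the reactant, C7 carries a methyl group and two hydroxyl groups, and O1 links it to C9, a formyl carbon with its own hydrogen and a doubly bonded oxygen. What changes in this step is this: a carbon-oxygen bond forms, two carbon-oxygen bonds break and a carbon-oxygen single bond becomes a double bond; the class of this step holds steps that start from one molecule, taken from two public data sets and computed anew, that share one pattern of such changes with it. Membership goes by the changing bonds and by which of them share an atom, not by what else the molecule bears; the largest member has 10 non-hydrogen atoms.

What is this molecule, then? It is a formate ester, and its alcohol side is a carbon with three oxygens on it: the two hydroxyl oxygens and the ester oxygen O1. One of those hydroxyl oxygens is O4. Which bonds change? C9-O4 forms, a new bond from the formyl carbon to that hydroxyl oxygen. C9-O1 breaks, and with it goes the only link between the two carbons. C7-O4 breaks too, and C7-O1 rises to a double bond. Which atoms take part at the saddle point? C7, O4, C9 and O1, and there the reacting atoms form a ring of four atoms. What comes out? Two molecules. In `C[C:7](=[O:1])O`, acetic acid, C7 now bears a double bond to O1. In `O=[CH:9][OH:4]`, formic acid, C9 now bears O4 as its hydroxyl group.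

Both barriers count from the minimum at the reactant end of the path, at B3LYP-D3(BJ)/def2-SVP, with geometries and harmonic frequencies of that level, as an ideal gas at 298.15 K and 1 atm; in this class one molecule passes through the saddle point. A free energy of activation holds more than the electronic barrier: the changes in zero-point energy and thermal enthalpy, and the entropy change times minus the temperature. This step has an electronic barrier of 44.4 kcal/mol; in free energy it stands at 43.0 kcal/mol: a correction of -1.4 kcal/mol. In the 110 steps counted for this class the median correction is -2.1 kcal/mol, four in five from -3.4 kcal/mol to -0.9 kcal/mol; this step's correction lies inside that range. An estimate for a further step of the class: its electronic barrier with 2.1 kcal/mol taken off, give or take 1.3 kcal/mol; at least four counted steps in five bear that out. Checked on this step itself: 42.3 kcal/mol from the rule, 43.0 kcal/mol from the calculation, a distance of 0.7 kcal/mol, inside the margin.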